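A: Read the reactant `C=[C:5](C/[CH:2]=[C:1](\C)O)[O:9]N` as drawn. C5 carries a terminal methylene group and the oxygen O9, and O9 bears an amino group. One methylene link joins C5 to C2. C2 is double-bonded to C1, and C1 holds a methyl and a hydroxyl group.

B: And the product `C=[C:5]1C[CH:2]1[C:1](C)(O)[O:9]N`?

A: There C5, the link carbon and C2 make a ring of three carbons, and the methylene group stays outside on C5. O9 sits on C1, beside the methyl and the hydroxyl group. So C5-C2 forms, C1-O9 forms and C5-O9 breaks. C1-C2 drops to a single bond. The reacting atoms C5, C2, C1 and O9 make a ring of four.

B: What would one expect from the drawings alone?

A: The forecaster reasoned that the hydroxyl group lets C1 bear positive charge, so that the bond from C5 to O9 should loosen readily. It pictured that breaking bond as clearly stretched, while the new bond from O9 to C1 was expected to be long still. The forecaster concluded that the breaking bond would be the further advanced of the two. For the barrier, the forecaster argued that closing a small ring and giving up the enol's conjugation should be costly.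

B: Whose numbers come next?

A: That has to be said before any of them.

Bond orders (Wiberg, IAO basis) and IAO charges are ours, at B3LYP-D3(BJ)/def2-SVP on the geometries of the RGD1 data set. The saddle point and the energies are that set's own: electronic energies at B3LYP-D3/TZVP in the gas phase, each side as the set optimised it. The set assigned the saddle point to this reaction with a trained classifier, and it reports no path followed from it at a DFT level.

B: How long are the three bonds at the saddle point?

A: The calculation gives lengths of 1.70 Å for C5-C2 and 1.98 Å for C1-O9 and 1.80 Å for C5-O9 at the transition state. On the breaking bond: the forecast of 2.00 Å for C5-O9 is 0.20 Å longer than the calculated value. On the new bond to oxygen: the forecast of 2.20 Å for C1-O9 is 0.22 Å longer than the calculated value.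

B: How far has each bond come?

A: In bond order, C5-C2 has made 64% of its change in bond order, C5-O9 has made 55% of its change in bond order, and C1-O9 has made 38% of its change in bond order. For the two forming bonds, at the transition state, C1-O9 is less advanced than C5-C2. On the two bonds to O9: the blind forecast that C5-O9 would be further along than C1-O9 at the transition state has the numbers leaning in its favour: they put C5-O9 ahead, though not by enough on every measure for a firm call.

B: Where does the saddle point stand between the two sides?

A: By the calculation, the three forming and breaking bonds have made 52% of their change in bond order on average at the transition state, and the saddle point is central.

B: Does C1 carry positive charge there?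

A: The calculation gives a charge of 0.37 e on C1 at the transition state and a charge of -0.37 e on O9.

B: How high is the climb?

A: The calculation gives a 74.3 kcal/mol barrier above the reactant. On that height: the blind forecast of 45.0 kcal/mol for the barrier lies 29.3 kcal/mol under the calculated value.

B: And the two sides against each other?

A: The calculation gives a reaction energy of 13.9 kcal/mol. For the way back it gives a reverse barrier of 60.5 kcal/mol above the product.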